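Start with the two molecules as drawn. In `CC[C:7](=[CH2:2])[CH:9]=[O:5]` the atoms C2, C7, C9 and O5 make a chain of four: a methylene end C2 doubly bonded to C7, which carries an ethyl group and the aldehyde carbon C9, itself doubly bonded to O5. In `C1C[CH:4]=[CH:8]O1` the double bond C4-C8 lies inside a five-membered ring, and C8 is bonded directly to the ring oxygen, while C4 has a methylene neighbour.

What has to change to reach `CC[C:7]1=[CH:9][O:5][C@H:8]2OCC[C@H:4]2[CH2:2]1`? C2-C4 forms and O5-C8 forms. C2-C7 drops to a single bond, C9-O5 drops to a single bond, and C4-C8 drops to a single bond. C7-C9 rises to a double bond. In the product C8 holds two oxygen atoms, O5 and the oxygen of the old ring, and a new six-membered ring shares the C4-C8 edge with the five-membered one.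

How are the reacting atoms arranged at the saddle point? They form a ring of six atoms, and the approach is endo. The geometries of this saddle point and of the minima on both sides were optimised at B3LYP-D3(BJ)/def2-SVP; every other level is a single point on those structures.

How high is the barrier at the geometry's own level? The convention comes before any value: energies are given in electronic energy at B3LYP-D3(BJ)/def2-SVP in the gas phase, unless something else is named, and a barrier is counted from the separated molecules. The calculation finds a barrier in electronic energy above the separated molecules at B3LYP-D3(BJ)/def2-SVP in the gas phase that comes to 13.8 kcal/mol. The step ends at a reaction energy in electronic energy between the separate, relaxed molecules of the two sides at B3LYP-D3(BJ)/def2-SVP in the gas phase that comes to -33.2 kcal/mol.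

What does the other level with the same basis set give? The single points yield a barrier in electronic energy above the separated molecules at PBE0-D3(BJ)/def2-SVP//B3LYP-D3(BJ)/def2-SVP in the gas phase that comes to 12.2 kcal/mol. Against the starting value, in electronic energy in the gas phase, the change from B3LYP-D3(BJ)/def2-SVP to PBE0-D3(BJ)/def2-SVP//B3LYP-D3(BJ)/def2-SVP lowers the barrier, counted from the separated molecules, by 1.7 kcal/mol. Beside it stands a reaction energy in electronic energy between the separate, relaxed molecules of the two sides at PBE0-D3(BJ)/def2-SVP//B3LYP-D3(BJ)/def2-SVP in the gas phase that comes to -42.0 kcal/mol.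

And the same name with the next basis set? Here comes a barrier in electronic energy above the separated molecules at PBE0-D3(BJ)/def2-TZVP//B3LYP-D3(BJ)/def2-SVP in the gas phase that comes to 15.8 kcal/mol. As for the shift, in electronic energy in the gas phase, the change from B3LYP-D3(BJ)/def2-SVP to PBE0-D3(BJ)/def2-TZVP//B3LYP-D3(BJ)/def2-SVP raises the barrier, counted from the separated molecules, by 1.9 kcal/mol. The reaction energy at this level appears as a reaction energy in electronic energy between the separate, relaxed molecules of the two sides at PBE0-D3(BJ)/def2-TZVP//B3LYP-D3(BJ)/def2-SVP in the gas phase that comes to -35.9 kcal/mol.

Which number belongs to the next level in the series? Its single points lead to a barrier in electronic energy above the separated molecules at M06-2X/6-31G(d)//B3LYP-D3(BJ)/def2-SVP in the gas phase that comes to 17.3 kcal/mol. In electronic energy in the gas phase, the change from B3LYP-D3(BJ)/def2-SVP to M06-2X/6-31G(d)//B3LYP-D3(BJ)/def2-SVP raises the barrier, counted from the separated molecules, by 3.4 kcal/mol. With it goes a reaction energy in electronic energy between the separate, relaxed molecules of the two sides at M06-2X/6-31G(d)//B3LYP-D3(BJ)/def2-SVP in the gas phase that comes to -38.8 kcal/mol.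

One level remains; what does it say of barrier and reaction energy? Computed on the same structures is a barrier in electronic energy above the separated molecules at ωB97X-D/6-311+G(d,p)//B3LYP-D3(BJ)/def2-SVP in the gas phase that comes to 19.5 kcal/mol. The two sides are separated by a reaction energy in electronic energy between the separate, relaxed molecules of the two sides at ωB97X-D/6-311+G(d,p)//B3LYP-D3(BJ)/def2-SVP in the gas phase that comes to -32.2 kcal/mol. For the barrier, in electronic energy in the gas phase, the change from B3LYP-D3(BJ)/def2-SVP to ωB97X-D/6-311+G(d,p)//B3LYP-D3(BJ)/def2-SVP raises the barrier, counted from the separated molecules, by 5.6 kcal/mol.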